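For `CC(=O)[N-:1]/[N+:8](C)=[N:3]/C(F)F.N#CC[C:6]#[CH:2]>>CC(=O)[N:1]1[N:8](C)[N:3](C(F)F)[C:6](CC#N)=[CH:2]1`, what is the barrier at each of three levels of theory, and how far do those barriers differ?

Two new bonds have to be made: N3-C6 and N1-C2 form, with N3 and N1 the two ends of the nitrogen chain and C6 and C2 the two ends of the triple bond. N3-N8 drops to a single bond. C6-C2 goes from the triple bond as drawn on the left to the double bond as drawn on the right. The step drawn here, read from left to right, is a 1,3-dipolar cycloaddition of an azimine to an alkyne.

The structures show the rest. N1 carries the acetyl group and the formal negative charge, N8 carries the methyl group and the formal positive charge, and N3 carries the difluoromethyl group. C6 carries the cyanomethyl group and C2 carries the terminal hydrogen. The drawn product has a ring of five atoms, N1, N8, N3, C6 and C2, and neither formal charge remains.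

The saddle point and the minima on both sides were optimised at B3LYP-D3(BJ)/def2-SVP. The other two levels, PBE0-D3(BJ)/def2-SVP and ωB97X-D/def2-TZVP, are single points on those geometries. Three questions stand open. How high is the barrier at the geometry's own level? What do the other levels give for this same saddle point? And what reaction energy belongs to each?

The setting, unless another is named: electronic energy, B3LYP-D3(BJ)/def2-SVP, the gas phase, with a barrier measured from the separated molecules. The geometry's own level yields a barrier that comes to 8.2 kcal/mol in electronic energy above the separated molecules at B3LYP-D3(BJ)/def2-SVP in the gas phase. Next in line is a barrier that comes to 7.2 kcal/mol in electronic energy above the separated molecules at PBE0-D3(BJ)/def2-SVP//B3LYP-D3(BJ)/def2-SVP in the gas phase. The last of the three levels has a barrier that comes to 16.6 kcal/mol in electronic energy above the separated molecules at ωB97X-D/def2-TZVP//B3LYP-D3(BJ)/def2-SVP in the gas phase.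

Now the reaction energies, in the same order of levels. From the two reactants to the drawn product, the calculation has a -70.0 kcal/mol reaction energy in electronic energy between the separate, relaxed molecules of the two sides at B3LYP-D3(BJ)/def2-SVP in the gas phase. The next level yields a -79.0 kcal/mol reaction energy in electronic energy between the separate, relaxed molecules of the two sides at PBE0-D3(BJ)/def2-SVP//B3LYP-D3(BJ)/def2-SVP in the gas phase. The last of the three has a -67.7 kcal/mol reaction energy in electronic energy between the separate, relaxed molecules of the two sides at ωB97X-D/def2-TZVP//B3LYP-D3(BJ)/def2-SVP in the gas phase.

How far, then, does the barrier differ from the geometry's own level? With B3LYP-D3(BJ)/def2-SVP as the reference, ωB97X-D/def2-TZVP//B3LYP-D3(BJ)/def2-SVP gives a barrier, counted from the separated molecules, that is 8.4 kcal/mol higher, in electronic energy in the gas phase.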